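Start with the drawing: `C/[CH:7]=[N+:6](/C)[O-:4].CO/[CH:8]=[CH:3]/C>>CO[C@H:8]1[O:4][N:6](C)[C@H:7](C)[C@@H:3]1C`. On the nitrone `C/[CH:7]=[N+:6](/C)[O-:4]`, C7 carries a methyl group and one hydrogen and is double-bonded to N6. N6 carries a methyl group of its own and the positive formal charge; O4, bonded to N6, carries the negative formal charge. On the alkene `CO/[CH:8]=[CH:3]/C`, the double bond joins C8 and C3. C8 carries a methoxy group and one hydrogen, C3 a methyl group and one hydrogen. So each end of the alkene has a different group on it, and the two reacting ends of the nitrone are a carbon and an oxygen.

As drawn, from left to right, this step is a 1,3-dipolar cycloaddition of a nitrone to an alkene.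

Comparing the two sides of the drawing, two bonds form: C7-C3 joins the carbon end of the nitrone to the methyl-bearing alkene carbon, and O4-C8 joins the oxygen to the methoxy-bearing carbon. Then there are C7-N6, which drops to a single bond, and C3-C8, which drops to a single bond as well. The product `CO[C@H]1ON(C)[C@H](C)[C@@H]1C` has a five-membered ring with the nitrogen and an oxygen bonded to each other in it. All three ring carbons carry a drawn stereo mark. What stays open is the energy along the way, and where on the way the top lies.

For everything below, energies are given in electronic energy at B3LYP-D3(BJ)/def2-SVP in the gas phase and a barrier is counted from the complex of the two partners, unless something else is named. Also, by bond order is meant the Wiberg bond order in the IAO basis.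

The transition state in the calculation has the reacting atoms C7, N6, O4, C8 and C3 in a ring of five atoms, and it is the exo one, with the methyl group on C3 as the reference group.

Follow the path by watching the pairs C7 and C3, O4 and C8. Once 4% of the stretch of the path in which the bonds change lies behind, the electronic energy at B3LYP-D3(BJ)/def2-SVP in the gas phase has come to 8.5 kcal/mol above the complex of the two partners; C7-C3 measures 2.70 Å (bond order 0.06), O4-C8 measures 2.55 Å (0.06).

Where does the transition state lie? The transition state is reached at 43% of the stretch of the path in which the bonds change.

How high does it stand? The climb to it comes out as a barrier of 19.2 kcal/mol in electronic energy above the complex of the two partners at B3LYP-D3(BJ)/def2-SVP in the gas phase. Beside that goes a barrier of 23.4 kcal/mol in electronic energy above the complex of the two partners at ωB97M-V/def2-TZVP//B3LYP-D3(BJ)/def2-SVP in the gas phase.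

How far have the bond changes come there? Judged by how far the bond changes have come at the transition state, 37% on average (under 40% early, over 60% late), the transition state is early; the per cent of the stretch says where it lies on the way, which is another measure. The path runs in one stage.

Back to C7-C3 and O4-C8 once more. Once 50% of the stretch of the path in which the bonds change lies behind, the electronic energy at B3LYP-D3(BJ)/def2-SVP in the gas phase has come to 18.7 kcal/mol above the complex of the two partners; C7-C3 measures 2.10 Å (bond order 0.50), O4-C8 measures 2.13 Å (0.37). From the point at 50% of that stretch the energy has 42.0 kcal/mol yet to fall to the minimum at the product end of the path. The step as a whole has a reaction energy of -23.3 kcal/mol in electronic energy between the minima at the two ends of the path at B3LYP-D3(BJ)/def2-SVP in the gas phase.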